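`C/[CH:1]=[C:8](\C)O/[N:5]=[CH:3]/N`

Of the bonds C3-C1, C8-N5, C8-C1 and C3-N5 in `C/[CH:1]=[C:8](\C)O/[N:5]=[CH:3]/N>>C[C@H:1]1[C@@H:3](N)[N:5]2O[C@@:8]21C`, which have to be made, which have to give up a double bond, and what barrier does the step carry? The class of this step gathers steps that start from one molecule, drawn from a public data set and recomputed alike, in each of which, as here, a carbon-carbon bond forms, a carbon-nitrogen bond forms, a carbon-carbon double bond becomes a single bond and a carbon-nitrogen double bond becomes a single bond. For the class it counts which bonds change and which of them share an atom, nothing else in the molecule; no member has more than 9 non-hydrogen atoms.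

The reactant is an open chain in which an oxygen links C8 to N5. C1 and C8 share a carbon-carbon double bond: C1 bears a methyl group and a hydrogen, and C8 bears a methyl group and the oxygen. N5 and C3 share a carbon-nitrogen double bond: N5 bears the oxygen, and C3 bears an amino group and a hydrogen. C3-C1 and C8-N5 are the new bonds. C8-C1 drops to a single bond, and C3-N5 drops to a single bond. At the saddle point the reacting atoms form a ring of four atoms. The product is bicyclic: a four-membered ring of C1, C3, N5 and C8 shares the C8-N5 bond with a three-membered ring completed by the oxygen. N5 now bears C3, C8 and the oxygen, and C8 bears N5, C1, the oxygen and its methyl group. C1, C3 and C8 are drawn as stereocentres.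

Barriers from the minimum at the reactant end of the path, in electronic energy, in the gas phase, on geometries optimised at B3LYP-D3(BJ)/def2-SVP. This step's barrier is 73.5 kcal/mol at M06-2X/def2-TZVP and 72.0 kcal/mol at ωB97M-V/def2-TZVP: it moves by -1.5 kcal/mol. Eight of ten of the 91 steps of its class computed alike show a move between -2.8 kcal/mol and +0.5 kcal/mol, with a median of -1.3 kcal/mol: this step lies inside that span. A median move of -1.3 kcal/mol is less than the scatter around it: the allowance counts for more than the median; for a next step of this class computed alike, add the class's median to its barrier at M06-2X/def2-TZVP and allow 1.8 kcal/mol either way for the barrier at ωB97M-V/def2-TZVP: eight of ten or more of the counted steps lay inside. For this step the sum of 73.5 kcal/mol and the median is 72.2 kcal/mol; the barrier at ωB97M-V/def2-TZVP is 72.0 kcal/mol, 0.2 kcal/mol away, within the allowance; without the median the distance is 1.5 kcal/mol. This step belongs to the 91 steps counted.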